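As drawn in `C/[N:9]=[CH:4]/[O:6][C:7](=O)c1ccccc1>>C[N:9]([CH:4]=[O:6])[C:7](=O)c1ccccc1`, a methyl group stands on N9, a lone hydrogen on C4, and a phenyl ring and a carbonyl oxygen on C7. The step drawn here, read from left to right, is a Mumm rearrangement.

The reactant is one molecule, and no atom in it carries a formal charge. Its four reacting atoms make an open chain, with N9 and C7 at the two ends and C4 and O6 between them. N9 is joined to C4 by a double bond and has the methyl carbon as its one other neighbour. C4 holds its hydrogen and is joined to O6 by a single bond. O6 has two neighbours, C4 and C7, and both of its bonds are single. The benzoyl group of the reactant therefore stands on oxygen, and no bond joins N9 to C7.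

Four bonds of this chain change. N9-C7 forms and O6-C7 breaks, so the benzoyl group passes from O6 to N9. C4-O6 rises to a double bond, and C4-N9 drops to a single bond. The new molecule, `C[N:9]([CH:4]=[O:6])[C:7](=O)c1ccccc1`, is an imide: N9 now bears three carbon neighbours, among them the carbonyl carbons C4 and C7, and O6 is the oxygen of a formyl group. The methyl group, the hydrogen on C4, the phenyl ring and the carbonyl oxygen on C7 keep their places, and no bond to hydrogen is touched. Reactant and product are isomers, and the product also carries no formal charge.

The geometries come from B3LYP-D3(BJ)/def2-SVP; the barriers, electronic energies in the gas phase, count from the reactant at its lowest located minimum. 22.7 kcal/mol at B3LYP-D3(BJ)/def2-SVP, 24.5 kcal/mol at ωB97M-V/def2-TZVP: this step's barrier moves by +1.8 kcal/mol between the two. Eight of ten of the 110 steps of its class computed alike show a move between +0.8 kcal/mol and +2.7 kcal/mol, with a median of +1.9 kcal/mol: this step lies inside that span. What to allow for on a next step of this class computed alike: 1.1 kcal/mol around the barrier at B3LYP-D3(BJ)/def2-SVP with the class's median added, as in eight of ten or more of these steps. For this step the sum is 24.6 kcal/mol and the barrier at ωB97M-V/def2-TZVP 24.5 kcal/mol: 0.1 kcal/mol apart, within the allowance; with nothing added the two barriers lie 1.8 kcal/mol apart; this step is one of the 110 steps counted.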